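`C[C:6](C)(C[CH3:1])[OH:2]`

Two methyl groups and the hydroxyl oxygen O2 sit on C6. I keep the drawing in front of me: `C[C:6](C)(C[CH3:1])[OH:2]>>C[C:6]1(C)C[CH2:1]1.[OH2:2]`. A methylene joins C6 to C1. C1 is a terminal methyl carbon, and H1 is one of its hydrogens. The drawing fixes the bonds. C6-O2 breaks. C1-H1 breaks. O2-H1 forms, and that gives the water `[OH2:2]`. C1-C6 forms. The other product, `C[C:6]1(C)C[CH2:1]1`, holds a three-membered ring. At the transition state the reacting atoms C1, H1, O2 and C6 form a ring of four atoms.

Now, what should happen? From these structures one would expect C6-O2 to loosen first. The forecaster reasoned that the two methyl groups would stabilise positive charge building at C6. It reasoned that H1 would leave C1 as a proton only once C1-C6 was forming. The forecaster expected C1-H1 to change after C6-O2. The forecaster concluded that the path would run in two stages. The forecaster judged that the transition state would be central, since bond breaking should be advanced while the ring bond should be only partly made. The forecaster reasoned that the ring in the product and the awkward cyclic transition state would put the barrier above those of ordinary four-centre dehydrations of alcohols.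

I note all that and follow the path from the reactant end. Barriers are counted from the minimum at the reactant end of the path; unless something else is named they are given in electronic energy, in the gas phase, at B3LYP-D3(BJ)/def2-SVP. Bond orders are Wiberg bond orders in the IAO basis and charges are IAO charges. My eye goes to C6-O2 and O2-H1. At 24% of the stretch of the path in which the bonds change the electronic energy at B3LYP-D3(BJ)/def2-SVP in the gas phase is 59.7 kcal/mol above the minimum at the reactant end of the path, with C1-C6 at 2.40 Å (bond order 0.02), O2-H1 at 1.79 Å (0.07), C1-H1 at 1.10 Å (0.88), C6-O2 at 2.10 Å (0.66).

Where does the transition state lie? The transition state lies at 51% of the stretch of the path in which the bonds change. How far have the bonds come there? The blind forecast that the transition state would be central holds: judged by how far the bond changes have come at the transition state, 48% on average (under 40% early, over 60% late), the transition state is central; the per cent of the stretch says where it lies on the way, which is another measure.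

How high is it? The calculation gives a 95.6 kcal/mol barrier in electronic energy above the minimum at the reactant end of the path at ωB97M-V/def2-TZVP//B3LYP-D3(BJ)/def2-SVP in the gas phase. Next to it stands a 93.5 kcal/mol barrier in electronic energy above the minimum at the reactant end of the path at B3LYP-D3(BJ)/def2-SVP in the gas phase. The blind forecast of 76.0 kcal/mol for the barrier in electronic energy above the minimum at the reactant end of the path at B3LYP-D3(BJ)/def2-SVP in the gas phase was 17.5 kcal/mol too low.

Do the two bonds to H1 change together or one after the other? Along the path C1-H1 and O2-H1 change together. Turning to C6-O2: the blind forecast that C6-O2 would change before C1-H1 along the path has the numbers leaning in its favour: they put C6-O2 ahead, though not by enough on every measure for a firm call. The forecast that the path would run in two stages does not hold: the path runs in one stage.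

Past the saddle I look at C1-C6 and C1-H1. At 75% of the stretch of the path in which the bonds change the electronic energy at B3LYP-D3(BJ)/def2-SVP in the gas phase is 64.2 kcal/mol above the minimum at the reactant end of the path, with C1-C6 at 1.97 Å (bond order 0.75), O2-H1 at 0.97 Å (0.76), C1-H1 at 1.77 Å (0.09), C6-O2 at 2.50 Å (0.04). The point at 75% of that stretch is not the path's end: its energy stands 42.0 kcal/mol above the minimum at the product end of the path. The step has a reaction energy of 22.2 kcal/mol in electronic energy between the minima at the two ends of the path at B3LYP-D3(BJ)/def2-SVP in the gas phase.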